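Begin with what stands on paper. In `C[SiH:1](C)[C:8](c1ccncc1)=[O:3]>>C[SiH:1](C)[O:3][C:8]c1ccncc1` Si1 carries two methyl groups and a hydrogen and is bound to C8, which also holds O3 and the 4-pyridyl ring. Si1-O3 forms, Si1-C8 breaks and C8-O3 drops to a single bond, leaving C8 bonded to O3 and the ring. The partner `C[SiH:1](C)[C:8](=[O:3])c1ccc(Br)cc1` differs in one group: a 4-bromophenyl ring on C8. The varied group sits directly on C8, an atom that loses a bond. The ring nitrogen and the bromine stand opposite the point where each ring joins C8.

What might a change at that distance do? The forecaster reasoned that the 4-pyridyl ring would withdraw electron density from C8 and so stabilise negative character gathering there during the lengthening of the silicon-carbon bond. The forecaster thought the 4-bromophenyl ring would act close to a plain phenyl ring. The forecaster argued that the 4-pyridyl ring would also conjugate less well with the carbonyl and raise the reactant slightly. The forecaster concluded that the 4-pyridyl member would have the lower barrier by a small margin because the change would be felt from a distance.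

The setting, unless another is named: electronic energy, ωB97M-V/def2-TZVP//B3LYP-D3(BJ)/def2-SVP, the gas phase; a barrier is measured from the reactant at its lowest located minimum. The blind forecast that the 4-pyridyl member would have the lower barrier does not hold: the barrier in electronic energy above the reactant at its lowest located minimum at ωB97M-V/def2-TZVP//B3LYP-D3(BJ)/def2-SVP in the gas phase for the 4-pyridyl member, 30.4 kcal/mol, is higher than that for the 4-bromophenyl member, 29.2 kcal/mol. On the size of the gap, the blind forecast of 1.5 kcal/mol for the gap by which the 4-pyridyl member would lie below the other, both barriers taken in electronic energy above the reactant at its lowest located minimum at ωB97M-V/def2-TZVP//B3LYP-D3(BJ)/def2-SVP in the gas phase, came out 2.7 kcal/mol too large. Read from one member to the other, the barrier in electronic energy above the reactant at its lowest located minimum at ωB97M-V/def2-TZVP//B3LYP-D3(BJ)/def2-SVP in the gas phase of the 4-bromophenyl member lies 1.2 kcal/mol below that of the 4-pyridyl member.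

Bonds come next, and they need a definition: by bond order is meant the Wiberg bond order in the IAO basis, at B3LYP-D3(BJ)/def2-SVP. Take Si1-C8 on the carbon that bears the ring, then Si1-O3: how much of its change has each made at the transition state? The two members are about the same in the mean share of their change in bond order that the two forming and breaking bonds have made, the share of its change in bond order that Si1-O3 has made, the share of its change in bond order that Si1-C8 has made and the synchronicity, all at the transition state. Does one bond run in front of the other? In the calculation, at the transition state of the 4-bromophenyl member, Si1-C8 is less advanced than Si1-O3. Where on the path does the saddle point stand? The transition state is central in both members.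

And where does the step end, with C8 bonded to O3 and the ring? The reaction energy in electronic energy between the reactant and the product, each at its lowest located minimum at ωB97M-V/def2-TZVP//B3LYP-D3(BJ)/def2-SVP in the gas phase for the 4-pyridyl member, 24.7 kcal/mol, and that for the 4-bromophenyl member, 23.8 kcal/mol, are about the same. One check remains, at the level of the geometries. The barrier in electronic energy above the reactant at its lowest located minimum at B3LYP-D3(BJ)/def2-SVP in the gas phase for the 4-bromophenyl member, 36.0 kcal/mol, is lower than that for the 4-pyridyl member, 37.3 kcal/mol.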